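`COC(=O)[C@@:5]12[C@H](C(F)(F)F)C[C@@H:3]([CH:6]=[CH:7]1)[O:4][C:8]2=O`

I start with the groups. C5 carries the ester group, and the carbon beside it carries the trifluoromethyl group. C8 is a carbonyl carbon bonded to C5 and to O4. O4 bridges over to C3. C6 and C7 are the alkene carbons, with C6 on C3 and C7 on C5. The step as drawn: `COC(=O)[C@@:5]12[C@H](C(F)(F)F)C[C@@H:3]([CH:6]=[CH:7]1)[O:4][C:8]2=O>>COC(=O)[C:5]1=[CH:7][CH:6]=[CH:3]C[C@H]1C(F)(F)F.O=[C:8]=[O:4]`.

As drawn, from left to right, this step is a retro-Diels-Alder loss of carbon dioxide from the bicyclic adduct of a 2-pyrone and an alkene.

I read off the bonds. Two bonds break: C5-C8 and C3-O4. C5-C7 rises to a double bond. C6-C3 rises to a double bond. C7-C6 drops to a single bond. O4-C8 rises to a double bond. That fixes the change, so now I need the expectations.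

The forecaster reasoned that the electrons would move through a single cyclic transition state. It expected one stage with a single saddle. The forecaster thought that C3-O4 would be the weaker of the two breaking bonds. It reasoned that breaking C3-O4 would put positive character at C3, beside the alkene, where it should be stabilised. Cleavage of C5-C8 would put charge on C5, and the forecaster judged that bond reluctant to stretch. It concluded that C3-O4 should lengthen ahead of C5-C8. The forecaster reasoned that carbon dioxide would be a very stable fragment and that the diene would be conjugated with the ester. It concluded that the transition state should be central. The forecaster argued that bridged lactones of this kind would need heating. It guessed its barrier from that.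

Now I walk the path. What follows is electronic energy at B3LYP-D3(BJ)/def2-SVP in the gas phase wherever nothing else is named, with each barrier counted from the minimum at the reactant end of the path. Bond orders are Wiberg bond orders in the IAO basis and charges are IAO charges.

I watch C5-C8 and C3-O4, and at 5% of the stretch of the path in which the bonds change the electronic energy at B3LYP-D3(BJ)/def2-SVP in the gas phase is 7.8 kcal/mol above the minimum at the reactant end of the path, with C5-C8 at 1.57 Å (bond order 0.88), C3-O4 at 1.62 Å (0.81).

Where does the transition state lie? The transition state comes at 51% of the stretch of the path in which the bonds change.

The blind forecast that the transition state would be central holds: the two breaking bonds have made 55% of their change in bond order at the transition state, on average: by that measure (under 40% early, over 60% late) it is central; where it lies on the way, in per cent of the stretch, is another measure.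

Do C5-C8 and C3-O4 change together or one after the other? The blind forecast that C3-O4 would change before C5-C8 along the path has the numbers leaning in its favour: they put C3-O4 ahead, though not by enough on every measure for a firm call.

Bond by bond, C3-O4 is half changed at 40% of the stretch of the path in which the bonds change, and C5-C8 is half changed at 55% of that stretch.

How many stages does the path have? The blind forecast that the path would run in one stage holds: the path has a single stage.

How high is the climb? The calculation gives a barrier in electronic energy above the minimum at the reactant end of the path at ωB97M-V/def2-TZVP//B3LYP-D3(BJ)/def2-SVP in the gas phase that comes to 37.8 kcal/mol. Beside it stands a barrier in electronic energy above the minimum at the reactant end of the path at B3LYP-D3(BJ)/def2-SVP in the gas phase that comes to 30.8 kcal/mol. The blind forecast of 33.0 kcal/mol for the barrier in electronic energy above the minimum at the reactant end of the path at B3LYP-D3(BJ)/def2-SVP in the gas phase lies 2.2 kcal/mol over the calculated value.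

I return to C5-C8 and C3-O4, and at 98% of the stretch of the path in which the bonds change the electronic energy at B3LYP-D3(BJ)/def2-SVP in the gas phase is 9.1 kcal/mol above the minimum at the reactant end of the path, with C5-C8 at 2.42 Å (bond order 0.08), C3-O4 at 2.40 Å (0.03).

At 98% of that stretch the path is not yet at its end: the energy there lies 22.1 kcal/mol above the minimum at the product end of the path. The whole step has a reaction energy in electronic energy between the minima at the two ends of the path at B3LYP-D3(BJ)/def2-SVP in the gas phase that comes to -13.0 kcal/mol.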